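`[C@@H]1(OC)C=C(C[N:2](CC)CC)C(=O)[C@H](O1)C1CCCCC1.[CH3:6][Br:1]`

A: Look at N2-C6 and C6-Br1 in this step: `[C@@H]1(OC)C=C(C[N:2](CC)CC)C(=O)[C@H](O1)C1CCCCC1.[CH3:6][Br:1]>>O([C@@H]1C=C(C(=O)[C@H](O1)C1CCCCC1)C[N+:2](CC)([CH3:6])CC)C.[Br-:1]`. N2-C6 forms and C6-Br1 breaks. N2 is the amine nitrogen of the substrate, carrying two ethyl groups and a methylene group attached to the ring, and C6 is the carbon of the bromomethane.

B: And the product?

A: In the product N2 bears four carbon groups and a formal positive charge, and Br1 is a bromide anion. The drawing shows a halide displacement at carbon by a tertiary amine.

B: One saddle point lies between those two sides. Which number is its barrier? Does that number change with the kind of energy, and with the place where the count begins?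

A: Take the bare electronic energy. The zero is the isolated molecules, with gas-phase electronic energy, except where stated. A neural network potential named OrbMol v2 produced both energies and geometries. This step has a barrier of 21.2 kcal/mol above the separated molecules, in electronic energy. The path began from one starting conformer.

B: What happens when we turn to free energy?

A: Free energy (Grimme's treatment of low modes, 298 K, 1 atm) instead of electronic energy lifts the barrier counted from the separate molecules by 14.5 kcal/mol.

B: What does the treatment of low modes do there?

A: Each vibration's entropy is placed between that of a harmonic oscillator and that of a free rotor, the softer vibrations lying closer to the rotor, while zero-point energy and enthalpy stay harmonic.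

B: Where does the step stand in those terms?

A: This step carries a barrier of 35.7 kcal/mol above the separated molecules, in free energy.

B: With two partners, where else can the count begin?

A: The same saddle point also has a barrier of 26.9 kcal/mol above the two partners' complex, in electronic energy. The electronic barrier is 5.7 kcal/mol higher from the complex of the two partners than from the separate molecules.

B: And that count in free energy?

A: There this step shows a barrier of 28.8 kcal/mol above the two partners' complex, in free energy. The potential imitates ωB97M-V with def2-TZVPD.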